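`Cc1ccc([C@@H:7]([CH:9]=[CH2:4])[O:6][C:1]#[N:5])cc1`

The ring of six atoms in which the bonds change at the transition state is C7, C9, C4, N5, C1 and O6, in the reaction `Cc1ccc([C@@H:7]([CH:9]=[CH2:4])[O:6][C:1]#[N:5])cc1>>Cc1ccc(/[CH:7]=[CH:9]/[CH2:4][N:5]=[C:1]=[O:6])cc1`. Start on the left of the arrow. The reactant has a secondary carbon, C7, that carries a hydrogen, a para-methylphenyl group, a vinyl group and a cyanate oxygen. Read as a chain, the six atoms run from the terminal methylene carbon C4 through C9 to C7, on to O6, then C1, and end at the cyano nitrogen N5. As drawn, C9-C4 is a double bond, C7-C9, O6-C7 and C1-O6 are single bonds, and N5-C1 is a triple bond. The two ends of this chain, C4 and N5, share no bond in the reactant. On the right of the arrow they do: N5-C4 forms. O6-C7 breaks, so C7 parts from the oxygen, which stays on C1. C1-O6 rises to a double bond and N5-C1 drops to a double bond, which leaves C1 between two double bonds in the isocyanate group of the product. C7-C9 rises to a double bond and C9-C4 drops to a single bond, so the carbon-carbon double bond now stands next to the arene, drawn trans. One bond forms, one breaks, and four others change as drawn between single, double and triple. C7 is a stereocentre in the reactant, with four different groups on it; in the product it is an alkene carbon and the stereocentre is gone. Atom for atom, the product is an isomer of the reactant.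

No structure was relaxed in a solvent: each number there rests on single points at the gas-phase geometries and is set against the gas phase; energies are electronic, at B3LYP-D3(BJ)/def2-SVP, the barrier counted from the minimum at the reactant end of the path; 0.5 kcal/mol or less counts as about the same. The calculation gives this step a barrier of 8.6 kcal/mol in the gas phase. The para-methylphenyl group stays on C7 on both sides of the arrow. With the conductor-like model, acetonitrile lowers the barrier by 3.7 kcal/mol; toluene lowers it by 1.9 kcal/mol. With SMD, acetonitrile lowers the barrier by 4.3 kcal/mol; toluene lowers it by 2.3 kcal/mol. Between the conductor-like model and SMD the barrier differs most for acetonitrile: by 0.6 kcal/mol, SMD's being the lower. Charges are IAO charges. The labelled atoms as drawn are the cyano carbon C1, the cyano nitrogen N5, the oxygen O6, the aryl-bearing carbon C7 and the two vinyl carbons C9 and C4; at them N5-C4 forms, O6-C7 breaks, C1-O6 and C7-C9 each rise to a double bond, N5-C1 drops to a double bond, and C9-C4 drops to a single bond. The labelled atoms bear about as much charge, whatever its sign, at the transition state as at the reactant end of the path. Take 100 steps computed alike whose labelled atoms bear about as much charge, signs aside, at the transition state: acetonitrile in the conductor-like model lowers the barrier in 48 of them, leaves it about the same in 35 and raises it in 17; this step is among the 48 with the lower barrier; in SMD acetonitrile lowers this step's barrier.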